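Question: how far does the barrier of one reaction differ from level to level when a single set of optimised structures serves them all?

In the reaction `C[N:3]=[N+:6]=[N-:8].COCC[C:1]#[CH:4]>>COCC[c:1]1[n:3](C)[n:6][n:8][cH:4]1`, a methyl group is bonded to N3, the end of a chain of three nitrogen atoms, with a formal positive charge on N6 and a formal negative charge on N8, which carries no substituent. On the other partner, C1 carries the methoxyethyl chain and C4 carries a hydrogen. Two bonds form, N3-C1 and N8-C4. A ring of five atoms closes in the product, so the methyl group and the methoxyethyl chain end up on neighbouring ring atoms. C1-C4 is drawn as a triple bond on the left and as a ring bond on the right. The step drawn here, read from left to right, is a 1,3-dipolar cycloaddition of an azide to an alkyne.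

At the saddle point the reacting atoms form a ring of five atoms. That saddle point and the minima on both sides were optimised at B3LYP-D3(BJ)/def2-SVP, and every other level is a single point on those geometries. Three things are open. Which way does the barrier shift at each other level, and by how much? What is the barrier at each level? And what energy lies between the two sides of the step at each level?

Here the level is B3LYP-D3(BJ)/def2-SVP in the gas phase, energies are told in electronic energy and a barrier is measured from the separated molecules, save where something else is named.

Two of the other levels share one basis set and come first. From B3LYP-D3(BJ)/def2-SVP to B3LYP/6-31G(d)//B3LYP-D3(BJ)/def2-SVP the barrier, counted from the separated molecules, rises by 5.1 kcal/mol; both barriers are in electronic energy in the gas phase. Keeping that basis set and changing the functional, from B3LYP-D3(BJ)/def2-SVP to M06-2X/6-31G(d)//B3LYP-D3(BJ)/def2-SVP the barrier, counted from the separated molecules, rises by 4.0 kcal/mol; both barriers are in electronic energy in the gas phase. A third functional comes next, on a different basis set: from B3LYP-D3(BJ)/def2-SVP to PBE0-D3(BJ)/def2-TZVP//B3LYP-D3(BJ)/def2-SVP the barrier, counted from the separated molecules, rises by 3.4 kcal/mol; both barriers are in electronic energy in the gas phase. The remaining two levels share one functional and differ in basis set. From B3LYP-D3(BJ)/def2-SVP to ωB97X-D/6-311+G(d,p)//B3LYP-D3(BJ)/def2-SVP the barrier, counted from the separated molecules, rises by 5.7 kcal/mol; both barriers are in electronic energy in the gas phase. With the other basis set, from B3LYP-D3(BJ)/def2-SVP to ωB97X-D/def2-TZVP//B3LYP-D3(BJ)/def2-SVP the barrier, counted from the separated molecules, rises by 8.0 kcal/mol; both barriers are in electronic energy in the gas phase.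

What, then, are the barriers themselves, taken in the same order of levels? On the geometries optimised at B3LYP-D3(BJ)/def2-SVP, the saddle point's and those of the minima on both sides, the barrier in electronic energy above the separated molecules in the gas phase comes to 15.9 kcal/mol at B3LYP-D3(BJ)/def2-SVP, 21.0 kcal/mol at B3LYP/6-31G(d), 19.9 kcal/mol at M06-2X/6-31G(d), 19.3 kcal/mol at PBE0-D3(BJ)/def2-TZVP, 21.6 kcal/mol at ωB97X-D/6-311+G(d,p) and 23.9 kcal/mol at ωB97X-D/def2-TZVP.

There remains the energy between the two sides of the step, the separate azide and alkyne on one side and the ring on the other. For the geometry's own level, the calculation has a reaction energy of -77.3 kcal/mol in electronic energy between the separate, relaxed molecules of the two sides at B3LYP-D3(BJ)/def2-SVP in the gas phase. The two levels that share a basis set give a reaction energy of -71.8 kcal/mol in electronic energy between the separate, relaxed molecules of the two sides at B3LYP/6-31G(d)//B3LYP-D3(BJ)/def2-SVP in the gas phase and a reaction energy of -82.1 kcal/mol in electronic energy between the separate, relaxed molecules of the two sides at M06-2X/6-31G(d)//B3LYP-D3(BJ)/def2-SVP in the gas phase. Next in the order stands a reaction energy of -79.2 kcal/mol in electronic energy between the separate, relaxed molecules of the two sides at PBE0-D3(BJ)/def2-TZVP//B3LYP-D3(BJ)/def2-SVP in the gas phase. The pair with one functional closes the series, with a reaction energy of -77.8 kcal/mol in electronic energy between the separate, relaxed molecules of the two sides at ωB97X-D/6-311+G(d,p)//B3LYP-D3(BJ)/def2-SVP in the gas phase and a reaction energy of -75.4 kcal/mol in electronic energy between the separate, relaxed molecules of the two sides at ωB97X-D/def2-TZVP//B3LYP-D3(BJ)/def2-SVP in the gas phase.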